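Bonds to make and break, read from `C[Si](C)(C)C[C:4](C)=[O+:7][BH3-:9]>>C[Si](C)(C)C[C@@H:4](C)[O:7][BH2:9]`: H9-C4 forms, B9-H9 breaks.

The step drawn here, read from left to right, is a hydride shift from boron to carbon in the Lewis adduct of a borane and a carbonyl compound.

Note to self on the left side: it is one molecule, a ketone whose oxygen O7 is bonded to boron B9. O7 carries a formal plus charge and B9 a formal minus charge. B9 holds three hydrogens, and H9 is one of them. The carbonyl carbon C4 is double-bonded to O7 and carries a methyl group and a trimethylsilylmethyl group. The right side is also one molecule, an alkoxyborane with no formal charges, in which O7 links C4 to B9. The former H9 now sits on C4, and B9 has two hydrogens. C4-O7 drops to a single bond. On this side C4 is a stereocentre, drawn with one configuration.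

In this class one molecule becomes another; everything here is at B3LYP-D3(BJ)/def2-SVP in the gas phase, the geometries and harmonic frequencies too; both reaction energies are taken between the reactant and the product, each at its lowest located minimum, the reactant side's energy being taken off the product side's. The correction of this step is +2.1 kcal/mol: its reaction energy is -25.9 kcal/mol in electronic energy and -23.8 kcal/mol with zero-point energy. The correction is a change in zero-point energy, the energy that every vibration keeps even at absolute zero: as many molecules leave as entered, and what changes is how stiff the vibrations are. Taking every class together, over 14,077 computed steps in which one molecule becomes another, none larger than 26 non-hydrogen atoms, the corrections centre on a median of 0.0 kcal/mol, with four in five between -0.9 kcal/mol and +1.8 kcal/mol; a step of an unknown class can go by its electronic reaction energy alone, give or take 1.8 kcal/mol. +2.6 kcal/mol is the median correction of 253 counted steps of this one class; four in five of them lie from +2.1 kcal/mol to +2.8 kcal/mol; this step lies at the lower end of that range. With the class known, add 2.6 kcal/mol to a further step's electronic reaction energy to get the one with zero-point energy, with a margin of 0.5 kcal/mol, as far as that range reaches from the median; the two margins come from how far the corrections scatter; the error of the level itself is in neither. Worked on this step, the rule by the count of molecules keeps -25.9 kcal/mol; computed: -23.8 kcal/mol; 2.1 kcal/mol apart, outside the count's margin of 1.8 kcal/mol. By the class's median, -25.9 kcal/mol plus 2.6 kcal/mol, the estimate for this step is -23.3 kcal/mol: a gap of 0.5 kcal/mol to the computed -23.8 kcal/mol, inside the class's margin of 0.5 kcal/mol; the nearer estimate is the class's.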